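The question is how high the barrier of the step `C1CC[CH:4]=[N+:8]([O-:1])C1.c1coc([C:5]#[CH:3])c1>>c1coc([C:5]2=[CH:3][O:1][N:8]3CCCC[C@H:4]32)c1` stands, how long the two forming bonds are at the transition state, and where on the path that transition state lies.

The forecaster could see the structures, the bonds that change, the level, the medium and what was asked, and it could see no number of the calculation. The step drawn here, read from left to right, is a 1,3-dipolar cycloaddition of a nitrone to an alkyne. Partner A is `[O-:1][N+:8]1=[CH:4]CCCC1`, which bears O1, C4 and N8, and partner B is `[CH:3]#[C:5]c1ccco1`, which bears C3 and C5. The ring of partner A has six atoms, and its N8 is double-bonded to C4 and bears O1. Partner B carries the furan ring on C5, at one end of the triple bond C5-C3. Two new bonds form, C4-C5 and O1-C3, and they close a ring of five atoms: O1, N8, C4, C5 and C3. C4-N8 drops to a single bond, and C5-C3 drops to a double bond.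

The forecaster judged that the six-membered ring of partner A would keep its reactive carbon exposed. It reasoned that the furan ring should polarise the alkyne, with C5 as the electrophilic end. The forecaster expected the bending of the alkyne and the lost conjugation with the furan ring to cost some energy at the transition state. It concluded that the step should be moderately facile. The forecaster reasoned that the carbon-carbon bond should be the stronger and better-matched interaction, and that it should be somewhat more advanced than the carbon-oxygen bond. Both distances were expected to stay clear of their final values, and the alkyne was expected to be only partly bent. The forecaster concluded that the transition state should sit roughly midway along the path.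

Now the calculation. The setting, unless another is named: electronic energy, ωB97M-V/def2-TZVP//B3LYP-D3(BJ)/def2-SVP, the gas phase, with a barrier measured from the separated molecules. The saddle point on this surface has a single imaginary frequency of 357i cm-1, and the path runs in one stage. A first figure for the climb is a 6.4 kcal/mol barrier in electronic energy above the separated molecules at B3LYP-D3(BJ)/def2-SVP in the gas phase. The figure for the question asked is an 11.5 kcal/mol barrier in electronic energy above the separated molecules at ωB97M-V/def2-TZVP//B3LYP-D3(BJ)/def2-SVP in the gas phase. The blind forecast of 13.0 kcal/mol for the barrier in electronic energy above the separated molecules at ωB97M-V/def2-TZVP//B3LYP-D3(BJ)/def2-SVP in the gas phase turned out 1.5 kcal/mol too high, which counts as a hit. Beyond the saddle point the step ends with a reaction energy of -51.1 kcal/mol in electronic energy between the separate, relaxed molecules of the two sides at ωB97M-V/def2-TZVP//B3LYP-D3(BJ)/def2-SVP in the gas phase.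

What does the climb consist of? On the deformation of the two molecules, the electronic distortion energy of partner A at B3LYP-D3(BJ)/def2-SVP in the gas phase, 12.8 kcal/mol, and that of partner B, 12.8 kcal/mol, are about the same. Against this stands an electronic interaction energy of -19.1 kcal/mol between the two distorted partners at the transition state at B3LYP-D3(BJ)/def2-SVP in the gas phase. Of the two frontier pairings, the gap from the HOMO of partner A to the LUMO of partner B at B3LYP-D3(BJ)/def2-SVP, 4.8 eV, is smaller than the gap from the HOMO of partner B to the LUMO of partner A at B3LYP-D3(BJ)/def2-SVP, 5.7 eV.

The geometry comes next. For the carbon-carbon bond the calculation gives a C4-C5 distance of 1.52 Å at the product end of the path and a C4-C5 distance of 2.35 Å at the transition state. The forecast of 2.20 Å for C4-C5 turned out 0.15 Å too short, which counts as a hit. For the carbon-oxygen bond the optimised structures have an O1-C3 distance of 1.35 Å at the product end of the path and an O1-C3 distance of 1.96 Å at the transition state. The forecast of 2.30 Å for O1-C3 turned out 0.34 Å too long.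

How far have the electrons moved? By bond order is meant the Wiberg bond order in the IAO basis, by charge the IAO charge, at B3LYP-D3(BJ)/def2-SVP. Partner A has given up 0.12 e of charge at the transition state, and partner B has taken up 0.12 e of charge at the transition state. The bonds of the two starting molecules show a bond order of 1.42 for C4-N8 at the transition state, a bond order of 2.36 for C5-C3 and a bond order of 1.19 for O1-N8. The new bonds show a bond order of 0.27 for C4-C5 and a bond order of 0.39 for O1-C3. C4-C5 has covered 28% of the way to its product bond order, and O1-C3 has covered 34% of the way to its product bond order. The forecast that the carbon-carbon bond would be somewhat more advanced than the carbon-oxygen bond does not hold. On average the two forming bonds stand at 31% of their change in bond order, and the two new bonds have a synchronicity of 0.90 at the transition state. As to the place of the saddle point on the path, the blind forecast that the transition state would be central does not hold: the transition state is early.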